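Which carbon of the double bond ends up bonded to the nitrogen that carries the vinyl group?

I start with the two molecules. The azide is `C=C[N:5]=[N+:2]=[N-:4]`. Its chain runs N5, N2, N4. The vinyl group stands on N5, N4 is the bare terminal nitrogen, and N2 lies between them, bonded to both. The alkene is `CCC/[CH:6]=[CH:1]/C`. C1 bears the methyl group and C6 bears the propyl group. Each of these two carbons also bears one hydrogen. The two ends of the alkene differ in one thing alone: the chain each one carries.

Now I count the options. The azide offers two ends that can bond, N5 and N4. The alkene offers two carbons. Each nitrogen end takes one carbon, and there are exactly two ways to pair them. I write both down.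

Path 1 is `C=C[N:5]=[N+:2]=[N-:4].CCC/[CH:6]=[CH:1]/C>>C=C[N:5]1[N:2]=[N:4][C@@H:6](CCC)[C@@H:1]1C`. Here N5-C1 forms and N4-C6 forms. The product is `C=C[N:5]1[N:2]=[N:4][C@@H:6](CCC)[C@@H:1]1C`. I walk its ring: N5, N2, N4, C6, C1, and back to N5. That makes five ring atoms. The methyl-bearing carbon is bonded to the vinyl-bearing nitrogen.

Path 2 pairs them the other way: `C=C[N:5]=[N+:2]=[N-:4].CCC/[CH:6]=[CH:1]/C>>C=C[N:5]1[N:2]=[N:4][C@@H:1](C)[C@@H:6]1CCC`. Here N5-C6 forms and N4-C1 forms. The product is `C=CN1N=N[C@@H](C)[C@@H]1CCC`. Its ring also has five atoms, and now the propyl-bearing carbon is bonded to the vinyl-bearing nitrogen.

The bookkeeping is alike on the two paths. Two bonds form on each. N5-N2 drops to a single bond, and C1-C6 drops to a single bond as well. At each transition state the reacting atoms form a ring of five atoms.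

That leaves the open questions. How far along its path does each transition state stand? How high is each barrier? Does the pairing change either of them?

I fix my terms before I go on: charges are IAO charges and bond orders are Wiberg bond orders in the IAO basis, at B3LYP-D3(BJ)/def2-SVP. Position comes next. The transition state is early in both paths.

Now I turn to the heights. Unless something else is named, barriers are counted from the separated molecules and given in electronic energy, in the gas phase, at ωB97M-V/def2-TZVP//B3LYP-D3(BJ)/def2-SVP. I put the two paths on that scale. The barrier in electronic energy above the separated molecules at ωB97M-V/def2-TZVP//B3LYP-D3(BJ)/def2-SVP in the gas phase on path 1, 20.5 kcal/mol, and that on path 2, 20.5 kcal/mol, are about the same. How wide is the gap between them? The barrier in electronic energy above the separated molecules at ωB97M-V/def2-TZVP//B3LYP-D3(BJ)/def2-SVP in the gas phase of path 2 and that of path 1 lie 0.0 kcal/mol apart, which counts as about the same. I commit to the verdict on that basis. Path 2 and path 1 lie too close to name a winner.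

What sets the two transition states apart, then? I look at the progress of the new bonds and at the azide ends. The two paths are about the same in the mean share of their change in bond order that the two forming bonds have made, the charge on N5, the charge on N4 and the synchronicity, all at the transition state.

What remains is the pairing itself, and I can follow it on the alkene carbons. In path 1, C1 meets N5 and C6 meets N4. The charges on those carbons are -0.07 e on C1 at the transition state of path 1 and -0.13 e on C6. In path 2 the partners swap: C6 meets N5 and C1 meets N4. Here the carbons carry -0.08 e on C6 at the transition state of path 2 and -0.13 e on C1.

Now the products. The two rings have the same atoms in the same order, and they differ in where the methyl and propyl groups stand. The reaction energy in electronic energy between the separate, relaxed molecules of the two sides at ωB97M-V/def2-TZVP//B3LYP-D3(BJ)/def2-SVP in the gas phase on path 1, -34.4 kcal/mol, and that on path 2, -34.9 kcal/mol, are about the same.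

I finish with the barriers once more, on the level that produced the geometries. The barrier in electronic energy above the separated molecules at B3LYP-D3(BJ)/def2-SVP in the gas phase on path 1, 13.9 kcal/mol, and that on path 2, 13.9 kcal/mol, are about the same.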